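Which bonds have to be made and broken in `Clc1cccc([C:5]2=[CH:6][C:2](=[O:3])[C:10](=[O:7])[O:8]2)c1>>Clc1cccc([C:5]([CH:6]=[C:2]=[O:3])=[O:8])c1.[C-:10]#[O+:7]`?

As drawn, from left to right, this step is a loss of carbon monoxide from a furan-2,3-dione to an alpha-oxoketene.

What is the starting molecule? The reactant `[O:3]=[C:2]1[CH:6]=[C:5](c2cccc(Cl)c2)[O:8][C:10]1=[O:7]` is a five-membered ring of four carbons and one oxygen, with C5, C6, C2, C10 and O8 in ring order. O8 joins C5 to C10. C2 and C10 are neighbours, and each is a carbonyl carbon: C2 carries O3 and C10 carries O7. C5 and C6 share the one carbon-carbon double bond of the ring.

What sits at the reacting atoms? C5 bears a benzene ring with a chlorine atom meta to the point of attachment. No bond of that aryl group is among those that change. C6 bears one hydrogen. C2 and C10 bear nothing outside the ring beyond their oxygens.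

Which bonds break? There are two, O8-C10 and C10-C2. Both are single bonds of the ring and both end at C10, so their loss opens the ring and leaves C10 bonded to O7 alone.

Which bonds form? None joins atoms that were apart in the reactant. Every other change, as drawn, is one of order between atoms already bonded.

What do those changes make? C10-O7 rises to a triple bond in `[C-:10]#[O+:7]`, drawn with a formal negative charge on C10 and a formal positive charge on O7. The open chain `[O:3]=[C:2]=[CH:6][C:5](=[O:8])c1cccc(Cl)c1` is the other product. In it, O8-C5 rises to a double bond, C6-C5 drops to a single bond and C2-C6 rises to a double bond. O3-C2 is drawn double on both sides, so C2 now bears two double bonds, while C5 bears the aryl group, C6 and a carbonyl oxygen.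

Counted from the reactant at its lowest located minimum; in this class one molecule passes through the saddle point; all at B3LYP-D3(BJ)/def2-SVP, geometries and harmonic frequencies too, as an ideal gas at 298.15 K and 1 atm. From electronic to Gibbs free energy a barrier adds three changes: zero-point energy, thermal enthalpy, and entropy times minus the temperature. The barrier goes from 28.0 kcal/mol in electronic energy to 23.3 kcal/mol in free energy: by -4.7 kcal/mol. By itself the entropy term is -2.7 kcal/mol: on one molecule's way to the saddle point, translation and nearly all rotation stay as they were. Four in five of 313 counted reactions of the class show a correction from -4.5 kcal/mol to -3.2 kcal/mol, median -4.0 kcal/mol; here it lies under that range. What to try on a further reaction of the class: take off 4.0 kcal/mol, allow a margin of 0.8 kcal/mol; at least four cases in five stayed inside that. For this reaction the median correction gives 24.0 kcal/mol, the computed barrier 23.3 kcal/mol: a gap of 0.7 kcal/mol, inside the margin; the margin is the longer of that range's two sides from the median, so a reaction beyond the end nearer the median can still lie inside it.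

How often such an estimate holds was counted on some computed cases of the class; for further cases it may hold less often.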